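Which bonds have to be made and which broken, named by their atom labels, in `CO[C:7]([CH:3]=[CH2:6])=[CH2:2].C1CC1[C:5](C1CC1)=[S:8]>>CO[C:7]1=[CH:3][CH2:6][C:5](C2CC2)(C2CC2)[S:8][CH2:2]1`? The step drawn here, read from left to right, is a hetero-Diels-Alder reaction of a diene with a thiocarbonyl compound. C6-C5 and C2-S8 are the two bonds that are new on the product side. C6 and C2 are the methylene ends of the diene, a chain of four carbons in the order C2, C7, C3, C6, with double bonds at C7-C2 and C3-C6. C7 carries a methoxy group through its oxygen, and C3 carries one hydrogen. The partner is a thioketone: C5 is doubly bonded to S8 and carries two cyclopropyl groups. On the product side, C7-C2, C6-C3 and C5-S8 each drops to a single bond, and C3-C7 rises to a double bond. The product is a six-membered ring of five carbons and one sulfur, made up of C7, C3, C6, C5, S8 and C2. In it, the methoxy group stands on the alkene carbon C7, and C5 is bonded to S8, to C6 and to both cyclopropyl groups. S8 links C5 to C2, a methylene group bonded to C7.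

The energies are electronic, in the gas phase; the two levels differ in how the energy is computed, not in the structures: the geometries are those of B3LYP-D3(BJ)/def2-SVP; a reaction energy is the difference between the separate, relaxed molecules of the two sides. This step's reaction energy is -27.3 kcal/mol at B3LYP-D3(BJ)/def2-SVP and -31.0 kcal/mol at ωB97M-V/def2-TZVP: a shift of -3.7 kcal/mol. Among the 160 steps counted for this class, shifts run from -5.9 kcal/mol to -1.6 kcal/mol in eight cases of ten, with a median of -3.8 kcal/mol; this step, one of those counted, lies inside that span. With a further step of this class in hand, its reaction energy at B3LYP-D3(BJ)/def2-SVP less 3.8 kcal/mol stands for the one at ωB97M-V/def2-TZVP, give or take 2.2 kcal/mol, as far as that span reaches from the median; it is the shift's spread that the margin measures: how near either level comes to the true value is another matter; in this class the margin exceeds half of the median shift (2.2 kcal/mol against 3.8 kcal/mol): eight of ten counted steps shift the same way, by anything from -5.9 kcal/mol to -1.6 kcal/mol, so the rule gives the direction rather than the size. On this step: -27.3 kcal/mol less 3.8 kcal/mol gives -31.1 kcal/mol; the calculation at ωB97M-V/def2-TZVP has -31.0 kcal/mol, a gap of 0.1 kcal/mol, inside the margin; taken over unchanged, the value at B3LYP-D3(BJ)/def2-SVP would lie 3.7 kcal/mol from the one at ωB97M-V/def2-TZVP.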